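Take a look at the structures first, as you would on the board. The 3-cyanophenyl member reacts like this: `C/[N+:3]([O-:1])=[CH:2]/c1cccc(C#N)c1.[CH:8]#[CH:6]>>C[N:3]1[O:1][CH:6]=[CH:8][C@@H:2]1c1cccc(C#N)c1`. The acetyl member reacts like this: `CC(=O)/[CH:2]=[N+:3](/C)[O-:1].[CH:8]#[CH:6]>>CC(=O)[C@@H:2]1[N:3](C)[O:1][CH:6]=[CH:8]1`. What sits on the reacting atoms? C2 carries one hydrogen and the varied group, a 3-cyanophenyl ring in one case and an acetyl group in the other. N3 carries a methyl group, O1 carries no further group, and C6 and C8 of acetylene carry one hydrogen each. You can see that the one change stands directly on an atom that gains a bond. C2-C8 forms, O1-C6 forms, and a five-membered ring closes.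

What would you expect from the structures alone? The forecaster reasoned that the acetyl carbonyl would pull electron density out of the dipole and would strongly lower the empty orbital of the nitrone. It thought the meta cyano group would act only inductively on its ring (mistakenly, as the group also withdraws by resonance from the ring, though not directly from C2), and that its effect on C2 would be diluted. The forecaster expected the acetyl member to have the lower barrier and guessed a size for the gap.

Unless something else is named, an energy here is an electronic energy at ωB97M-V/def2-TZVP on geometries from B3LYP-D3(BJ)/def2-SVP in the gas phase and a barrier is counted from the separated molecules. As for the order of the two barriers, the blind forecast that the acetyl member would have the lower barrier holds: the barrier in electronic energy above the separated molecules at ωB97M-V/def2-TZVP//B3LYP-D3(BJ)/def2-SVP in the gas phase for the acetyl member, 12.0 kcal/mol, is lower than that for the 3-cyanophenyl member, 15.4 kcal/mol. The blind forecast of 2.0 kcal/mol for the gap by which the acetyl member would lie below the other, both barriers taken in electronic energy above the separated molecules at ωB97M-V/def2-TZVP//B3LYP-D3(BJ)/def2-SVP in the gas phase, came out 1.4 kcal/mol too small, which counts as a hit. Set side by side in the calculation, the barrier in electronic energy above the separated molecules at ωB97M-V/def2-TZVP//B3LYP-D3(BJ)/def2-SVP in the gas phase of the 3-cyanophenyl member lies 3.4 kcal/mol above that of the acetyl member.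

Now, what do the transition states look like? The varied group sits on C2. The bond to ask about next is C2-C8, then O1-C6. Bond orders are Wiberg bond orders in the IAO basis, at B3LYP-D3(BJ)/def2-SVP. The two members are about the same in the C2-C8 distance, the O1-C6 distance, the mean share of their change in bond order that the two forming bonds have made and the synchronicity, all at the transition state. The transition state is early in both members. The acetyl member's transition state is s-trans, with the oxygen of the carbonyl group on the side of its bond to C2 away from the double bond C2-N3.

And where does each step end? The reaction energy in electronic energy between the separate, relaxed molecules of the two sides at ωB97M-V/def2-TZVP//B3LYP-D3(BJ)/def2-SVP in the gas phase for the 3-cyanophenyl member, -47.1 kcal/mol, is higher than that for the acetyl member, -50.4 kcal/mol.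

How do the two barriers look at the level of the geometries? The barrier in electronic energy above the separated molecules at B3LYP-D3(BJ)/def2-SVP in the gas phase for the acetyl member, 8.6 kcal/mol, is lower than that for the 3-cyanophenyl member, 11.4 kcal/mol.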